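`C=C/[CH:9]=[N+:2](/C)[O-:8].C1COC([C:3]#[N:6])O1>>C=C[C@@H:9]1[N:2](C)[O:8][C:3](C2OCCO2)=[N:6]1`

`C=C/[CH:9]=[N+:2](/C)[O-:8].c1coc([C:3]#[N:6])n1>>C=C[C@@H:9]1[N:2](C)[O:8][C:3](c2ncco2)=[N:6]1`

The pair shown is made of two reactions of a single class: each time, from left to right as drawn, a 1,3-dipolar cycloaddition of a nitrone to a cyano group.

Same in both: the left-hand side holds one and the same nitrone, whose atoms to watch are C9, N2 and O8, with the positive formal charge on N2 and the negative one on O8. Beside it stands a cyano compound, with C3 triply bonded to N6. The right-hand side is a single neutral molecule each time, built on a new five-membered ring of C9, N2, O8, C3 and N6. Two bonds form: C9-N6 and O8-C3. C9-N2 drops to a single bond, and N6-C3, triple on the left, is a double bond on the right. No bond of the drawing breaks outright, and the formal charges on N2 and O8 are gone.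

The one changed group sits on C3, directly on an atom whose bonds change. In the 1,3-dioxolan-2-yl member it is a saturated five-membered ring, joined through its carbon between two oxygens. In the oxazol-2-yl member it is a five-membered oxazole ring, joined through its carbon between oxygen and nitrogen. On the left it hangs on the cyano carbon; on the right, on the ring carbon between O8 and N6.

The reaction energies compared come from the single level B3LYP-D3(BJ)/def2-SVP, for the gas phase; two reaction energies within 1.0 kcal/mol of each other are too close to call; otherwise the more negative one is named as the lower; one definition serves both members: right-hand side less left-hand side, taken between the separate, relaxed molecules of the two sides; the four numbers rest on the structures optimised at B3LYP-D3(BJ)/def2-SVP, on which the harmonic frequencies are computed at the same level; each free energy is that of ideal gases at 1 atm and 298.15 K; a product that is one molecule has less free motion than the two reactants had, and only the free energy counts that loss of entropy.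

Taken in electronic energy, the reaction energy is -22.5 kcal/mol in the 1,3-dioxolan-2-yl member's case and -21.0 kcal/mol in the oxazol-2-yl member's; the 1,3-dioxolan-2-yl member's reaction energy is the lower of the two, by 1.5 kcal/mol.

In free energy the 1,3-dioxolan-2-yl member shows a reaction energy of -5.8 kcal/mol, the oxazol-2-yl member one of -4.9 kcal/mol; neither is named as the lower, since 0.9 kcal/mol is too close to call.

On paper, the oxazol-2-yl member's reaction forwards and the 1,3-dioxolan-2-yl member's backwards add up to an exchange, whose energy is the oxazol-2-yl member's reaction energy less the 1,3-dioxolan-2-yl member's.

The shifts from electronic energy to free energy are +16.7 kcal/mol (the 1,3-dioxolan-2-yl member) and +16.1 kcal/mol (the oxazol-2-yl member); that takes the difference from +1.5 kcal/mol to +0.9 kcal/mol: a change of 0.6 kcal/mol.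

In this class, where 48 pairs of 43 reactions are counted, a pair's difference changes by a median of 0.4 kcal/mol, against 16.5 kcal/mol for a reaction energy alone, both as sizes; in eight pairs out of ten the change is 0.7 kcal/mol or less; a lower member can be named in electronic energy in 27 pairs: in free energy the same member is lower in 26, the other in none, and the call is too close in 1; this pair is one of the pairs counted for the class.

If a further pair from the class is to be judged, the difference in electronic energy is kept as the estimate in free energy, with 0.7 kcal/mol either way covering eight cases out of ten; the lower member stays the lower in 26 of 27 pairs that can be ranked; a difference changes by 0.4 kcal/mol in the median, a reaction energy on its own shifts by 16.5 kcal/mol: at least twice as much; the 0.7 kcal/mol reflects how the differences scatter, not how accurate the harmonic treatment is.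

Held against that rule, this pair's difference changes by 0.6 kcal/mol, within the rule's 0.7 kcal/mol; the ranking that can be given in electronic energy, with the 1,3-dioxolan-2-yl member lower, is too close to call in free energy.

How often such an estimate holds was counted on some computed cases of the class; for further cases it may hold less often.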